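A: The structures come first: `CO[B:5](OC)[C@@H:4]1[CH:9]=[CH:6][CH:7]=[C:8]1C#N>>CO[B:5](OC)[C@:8]1(C#N)[CH:4]=[CH:9][CH:6]=[CH:7]1`. The forecaster's first thought was that no bond to hydrogen would be touched and that the ring skeleton would stay intact.

B: What do you call the step?

A: The step drawn here, read from left to right, is a [1,5]-sigmatropic shift of a boryl group around a cyclopentadiene ring.

B: Walk me through the atoms. What sits where?

A: The ring has five carbon atoms in both structures. B5 carries two methoxy groups and stands on C4, which also bears a hydrogen. The cyano group stands on C8, the ring neighbour of C4. B5-C8 forms and B5-C4 breaks. In the same step C4-C9 rises to a double bond and C8-C7 drops to a single bond. C7-C6 rises to a double bond and C6-C9 drops to a single bond.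

B: And the product?

A: C8 then holds both boron and the cyano group, and C4 keeps its hydrogen.

B: How did the forecaster picture the passage of boron from one carbon to the other?

A: The forecaster pictured boron above the ring, bridging C4 and C8. It reasoned that the empty p orbital on boron would interact with the pi system throughout the migration. It concluded that the bonding would never be lost completely.

B: What did it make of the methoxy groups?

A: The forecaster argued that they would donate lone-pair density into that empty orbital. It reasoned that this would blunt the Lewis acidity of boron and weaken the stabilising contact with the ring. It concluded that this would push the barrier up.

B: And the two bonds to boron at the saddle point?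

A: The forecaster expected the breaking bond B5-C4 to be clearly stretched. It expected the forming bond B5-C8 to be slightly longer than the breaking one.

B: Did that give it a shape for the transition state?

A: The forecaster reasoned that the bridged migration would keep the transition state close to symmetric, so it expected a central one.

B: Now the calculation. How high is the climb?

A: Unless something else is named, an energy here is a free energy (harmonic, 1 atm) at ωB97M-V/def2-TZVP on geometries from B3LYP-D3(BJ)/def2-SVP in the gas phase, and a barrier is counted from the minimum at the reactant end of the path. On that footing the calculation gives a barrier in free energy (harmonic, 1 atm) above the minimum at the reactant end of the path at ωB97M-V/def2-TZVP//B3LYP-D3(BJ)/def2-SVP in the gas phase that comes to 18.1 kcal/mol. The blind forecast of 17.0 kcal/mol for the barrier in free energy (harmonic, 1 atm) above the minimum at the reactant end of the path at ωB97M-V/def2-TZVP//B3LYP-D3(BJ)/def2-SVP in the gas phase lies 1.1 kcal/mol under the calculated value and counts as a hit.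

B: And how do the two ends of the path compare?

A: Between reactant and product stands a reaction energy in free energy (harmonic, 1 atm) between the minima at the two ends of the path at ωB97M-V/def2-TZVP//B3LYP-D3(BJ)/def2-SVP in the gas phase that comes to 7.2 kcal/mol. The path runs in one stage.

B: What happens to the breaking bond?

A: The optimised structures have a B5-C4 distance of 1.61 Å at the reactant end of the path and a B5-C4 distance of 1.87 Å at the transition state. The forecast of 2.10 Å for B5-C4 is 0.23 Å longer than the calculated value.

B: And the forming bond?

A: Here the computed path shows a B5-C8 distance of 1.63 Å at the product end of the path and a B5-C8 distance of 1.82 Å at the transition state. The forecast of 2.20 Å for B5-C8 is 0.38 Å longer than the calculated value.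

B: What is the ring doing at the saddle point?

A: The charges are IAO charges and the bond orders are of Wiberg's kind, in the IAO basis, at B3LYP-D3(BJ)/def2-SVP. The ring shows a C4-C9 bond order of 1.38 at the transition state and a C7-C6 bond order of 1.52. Next come a C8-C7 bond order of 1.20 and a C6-C9 bond order of 1.38.

B: And the charges on the atoms that trade the boron?

A: For C4 the calculation has -0.26 e on C4 at the reactant end of the path and -0.18 e on C4 at the transition state. For C8 the figures are -0.05 e on C8 at the reactant end of the path and -0.11 e on C8 at the transition state. Boron itself carries 0.50 e on B5 at the reactant end of the path and 0.51 e on B5 at the transition state.

B: How far have the two bonds to boron come at the saddle point?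

A: They carry a B5-C8 bond order of 0.49 and a B5-C4 bond order of 0.42. B5-C8 stands at 59% of its change in bond order, and B5-C4 stands at 54% of its change in bond order. On average the two forming and breaking bonds stand at 56% of their change in bond order. The blind forecast that the transition state would be central holds: this is a central transition state.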